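Seeing the structures, the forecaster thought of the trifluoromethyl radical as very reactive and strongly electrophilic. The step as drawn is `c1c(CNC(Cn2c(ccc(c2)C(=O)N[C@@H](c2nc([c:7]([CH:6]=[CH2:5])[nH]2)C)C)=O)=O)ccc(c1)F.F[C:8](F)F>>[c:7]1(c(nc([C@@H](C)NC(=O)c2ccc(=O)n(c2)CC(NCc2ccc(cc2)F)=O)[nH]1)C)[CH:6][CH2:5][C:8](F)(F)F`. The drawing shows an attack of a carbon radical at the unsubstituted end of a vinyl arene. The vinyl group, with C6 and its terminal carbon C5, stands on the ring carbon C7 of a five-membered ring with two nitrogens. C7 is bonded to the ring N-H and to the ring carbon that bears a methyl group. The long chain on the other side of the ring holds no reacting atom. C5-C8 forms between the terminal carbon C5 and the radical carbon C8, and no bond breaks. In the product C5-C6 drops to a single bond and C6 bears the unpaired electron.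

The radical centre was thought to carry a low-lying singly occupied orbital. The forecaster reasoned that the pyrrole-type nitrogen and the ring methyl group would push electron density toward the vinyl group. That push should give the substrate a high-lying pi orbital. The forecaster judged that this polar match would leave almost no intrinsic barrier for attack at the terminal carbon. The transition state should therefore come early, with a C5-C8 bond that would be long beside additions of ordinary alkyl radicals.

For the energy, the forecaster pictured the radical lying loosely against the pi system or near the ring in a shallow well. Leaving that well should cost some electronic energy. Tightening the soft motions of the radical against the substrate should add a free energy penalty, partly offset by zero-point changes. The forecaster reasoned that the large bimolecular entropy cost would not appear, since both species would be associated.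

The first question is how high the barrier stands, and it needs a convention: counting starts at the two partners' complex, in gas-phase free energy (low modes treated after Grimme, 1 atm and 298 K). Both geometries and energies stem from OrbMol v2, which is a neural network potential. For this step the computation returns a barrier of 2.9 kcal/mol. The blind guess of 3.0 kcal/mol for the barrier proved 0.1 kcal/mol too high. The step as a whole carries a -45.6 kcal/mol reaction energy, from the first minimum to the last. The start is one located arrangement of the partners, in one conformer, which need not be the lowest.

The remaining question concerns the geometry. The optimised structures have C5-C6 at 1.33 Å at the path's start, a C5-C6 distance of 1.34 Å at the transition state and a C5-C6 distance of 1.49 Å at the end of the path. The neighbouring ring link appears with C6-C7 measuring 1.45 Å at the reactant end, a C6-C7 distance of 1.44 Å at the saddle point and a C6-C7 distance of 1.38 Å at the path's end. For C5-C8 the computation shows a C5-C8 distance of 1.51 Å at the product end and a C5-C8 distance of 2.63 Å in the transition state. The forecast of 2.40 Å for C5-C8 came out 0.23 Å too short. The potential stands in for ωB97M-V in def2-TZVPD.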